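`CS[C:4]([O:1][CH2:5][CH:9]=[C:8](C)C)=[S:3]`

Look at what is attached to the reacting atoms, because you can read a lot before any energy appears. C5 is a methylene end bonded to O1. It leads through C9, which bears one hydrogen, to C8, which carries two methyl groups. C4 holds O1, the thiocarbonyl sulfur S3 and a methylthio group. Here is the step as drawn: `CS[C:4]([O:1][CH2:5][CH:9]=[C:8](C)C)=[S:3]>>CS[C:4](=[O:1])[S:3][C:8](C)(C)[CH:9]=[CH2:5]`

As drawn, from left to right, this step is a concerted [3,3] rearrangement of an O-allylic thiono compound to the S-allylic thiolo compound.

Which bonds change? S3-C8 forms and O1-C5 breaks. C4-O1 rises to a double bond and S3-C4 drops to a single bond. C5-C9 rises to a double bond and C9-C8 drops to a single bond. At the transition state the reacting atoms form a ring of six atoms, a boat.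

How high should the barrier be? The forecaster expected the two methyl groups on C8 to make bond formation there slightly harder. It reasoned that the long soft sulfur-carbon bond would partly compensate. The forecaster argued that a weak bond to the allylic carbon was breaking. It expected the alkene end to attack a soft sulfur, which should keep the barrier under that of an all-oxygen shift.

And the energy of reaction? The forecaster reasoned that swapping a thiocarbonyl for a much stronger carbonyl would dominate. It expected a strongly downhill step, even with a trisubstituted alkene becoming a monosubstituted one and a tertiary sulfide forming.

Now fix the convention: unless something else is named, an energy here is an electronic energy at ωB97M-V/def2-TZVP on geometries from B3LYP-D3(BJ)/def2-SVP in the gas phase, and a barrier is counted from the reactant at its lowest located minimum. The calculation gives a 29.7 kcal/mol barrier in electronic energy above the reactant at its lowest located minimum at ωB97M-V/def2-TZVP//B3LYP-D3(BJ)/def2-SVP in the gas phase. The blind forecast of 27.0 kcal/mol for the barrier in electronic energy above the reactant at its lowest located minimum at ωB97M-V/def2-TZVP//B3LYP-D3(BJ)/def2-SVP in the gas phase lies 2.7 kcal/mol under the calculated value.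

But which barrier do you quote? Next along the ladder comes a 28.0 kcal/mol barrier in electronic energy with zero-point energy above the reactant at its lowest located minimum at ωB97M-V/def2-TZVP//B3LYP-D3(BJ)/def2-SVP in the gas phase. Enthalpy gives a 27.9 kcal/mol barrier in enthalpy above the reactant at its lowest located minimum at ωB97M-V/def2-TZVP//B3LYP-D3(BJ)/def2-SVP in the gas phase. The free energy stands at a 28.6 kcal/mol barrier in free energy (harmonic, 1 atm) above the reactant at its lowest located minimum at ωB97M-V/def2-TZVP//B3LYP-D3(BJ)/def2-SVP in the gas phase. Treating the low modes separately gives a 28.4 kcal/mol barrier in free energy (low modes after Grimme, 1 atm) above the reactant at its lowest located minimum at ωB97M-V/def2-TZVP//B3LYP-D3(BJ)/def2-SVP in the gas phase.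

What is left to choose? The standard state of a free energy for dissolved species is the fixed reference concentration at which every species is counted. That choice gives a 28.6 kcal/mol barrier in free energy (harmonic, 1 M) above the reactant at its lowest located minimum at ωB97M-V/def2-TZVP//B3LYP-D3(BJ)/def2-SVP in the gas phase. With both choices made, you reach a 28.4 kcal/mol barrier in free energy (low modes after Grimme, 1 M) above the reactant at its lowest located minimum at ωB97M-V/def2-TZVP//B3LYP-D3(BJ)/def2-SVP in the gas phase.

Where does the step lead? The calculation finds a reaction energy of -7.2 kcal/mol in electronic energy between the minima at the two ends of the path at ωB97M-V/def2-TZVP//B3LYP-D3(BJ)/def2-SVP in the gas phase. The same path shows a reaction energy of -5.5 kcal/mol in electronic energy between the minima at the two ends of the path at B3LYP-D3(BJ)/def2-SVP in the gas phase. The step also has a reaction energy of -9.2 kcal/mol in electronic energy between the separate, relaxed molecules of the two sides at ωB97M-V/def2-TZVP//B3LYP-D3(BJ)/def2-SVP in the gas phase. The blind forecast of -12.0 kcal/mol for the reaction energy in electronic energy between the separate, relaxed molecules of the two sides at ωB97M-V/def2-TZVP//B3LYP-D3(BJ)/def2-SVP in the gas phase lies 2.8 kcal/mol under the calculated value.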